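Question: for the step `COc1cccc(/[N:6]=[CH:4]/[O:5][c:1]2ccccc2)c1>>COc1cccc([N:6]([CH:4]=[O:5])[c:1]2ccccc2)c1`, how high is the barrier and what does the transition state look like?

The forecaster could see the structures, the bonds that change, the level of theory and the medium, and it could see no number of the calculation. The drawings already say a good deal. On the left, the phenyl ring is attached through C1 to O5, O5 is attached to C4, and C4 carries a hydrogen and a double bond to N6. N6 bears the second ring, which has a methoxy group meta to the nitrogen. On the right, N6 holds both rings and C4, while C4 keeps its hydrogen and has its double bond to O5. Of the drawn bonds, C1-N6 forms and C1-O5 breaks. In the same step, O5-C4 rises to a double bond and C4-N6 drops to a single bond. The phenyl ring therefore moves from oxygen to nitrogen.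

The step drawn here, read from left to right, is a Chapman rearrangement.

From these structures the forecaster pictured a cyclic transition state with C1, O5, C4 and N6 all engaged at once. It reasoned that the lone pair on N6 would attack C1 and that tetrahedral character would build up at that carbon. The forecaster expected the C1-O5 bond to lengthen and the double bond to shift from nitrogen to oxygen. The forecaster judged that two features would fix the height of the barrier. Very acute angles at C1 and C4 would cost energy. The unsubstituted phenyl ring would offer no acceleration by stabilising negative charge. The methoxy group, it thought, would change the nucleophilicity of N6 very little. The forecaster also reasoned that the stability of the amide product would pull the transition state toward the reactant side. It argued that the symmetry of the shift would keep the two partial bonds at comparable lengths. It expected C1-N6 and C1-O5 both to be clearly stretched, with C1-O5 slightly the shorter of the two. It concluded that the transition state would be central.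

The height of the barrier comes first. Barriers are counted from the reactant at its lowest located minimum; unless something else is named they are given in electronic energy, in the gas phase, at B3LYP-D3(BJ)/def2-TZVP//B3LYP-D3(BJ)/def2-SVP. For this step the calculation yields a barrier in electronic energy above the reactant at its lowest located minimum at B3LYP-D3(BJ)/def2-TZVP//B3LYP-D3(BJ)/def2-SVP in the gas phase that comes to 42.5 kcal/mol. The blind forecast of 38.0 kcal/mol for the barrier in electronic energy above the reactant at its lowest located minimum at B3LYP-D3(BJ)/def2-TZVP//B3LYP-D3(BJ)/def2-SVP in the gas phase was 4.5 kcal/mol too low. The overall step comes with a reaction energy of -17.8 kcal/mol in electronic energy between the separate, relaxed molecules of the two sides at B3LYP-D3(BJ)/def2-TZVP//B3LYP-D3(BJ)/def2-SVP in the gas phase.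

Now the geometry, beginning with the bond to oxygen. The optimised reactant has a C1-O5 distance of 1.39 Å at the reactant end of the path. The saddle point then shows a C1-O5 distance of 1.78 Å at the transition state. The forecast of 1.93 Å for C1-O5 was 0.15 Å too long, which counts as a hit. On the nitrogen side, the computed path ends with a C1-N6 distance of 1.43 Å at the product end of the path, and its saddle point has a C1-N6 distance of 1.90 Å at the transition state. The forecast of 2.02 Å for C1-N6 was 0.12 Å too long, which counts as a hit.

The electronic picture of the step comes next: by bond order is meant the Wiberg bond order in the IAO basis, by charge the IAO charge, at B3LYP-D3(BJ)/def2-SVP. The path opens with C1 with a charge of 0.19 e at the reactant end of the path, O5 with a charge of -0.29 e and N6 with a charge of -0.32 e. It passes through C1 with a charge of 0.23 e at the transition state, O5 with a charge of -0.38 e and N6 with a charge of -0.23 e.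

What remains is the look of the transition state. Along the path the bonds change in one stage. The two bonds to C1 carry a C1-N6 bond order of 0.47 at the transition state and a C1-O5 bond order of 0.52. Along the chain from O5 through C4 to N6, the saddle point has an O5-C4 bond order of 1.35 and a C4-N6 bond order of 1.53. C1-N6 has made 46% of its change in bond order, and C1-O5 has made 47% of its change in bond order. On average the two forming and breaking bonds stand at 47% of their change in bond order. C1-O5 and C1-N6 are about equally far along at the transition state. The blind forecast that the transition state would be central holds: the transition state is central.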